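`C=[C:6]1[O:7][C:8](=O)[C@:4]1(C)c1ccccn1>>C=[C:6]=[O:7].C[C:4](c1ccccn1)=[C:8]=O`

`C=[C:6]1[O:7][C:8](=O)[C@:4]1(C)c1ccoc1>>C=[C:6]=[O:7].C[C:4](c1ccoc1)=[C:8]=O`

The pair shown is made of two reactions of a single class: from left to right as drawn, a [2+2] cycloreversion of a 4-alkylidene beta-lactone to two ketenes each time.

The single change between the two structures is one group: the 2-pyridyl member bears a 2-pyridyl ring, attached through the carbon next to the ring nitrogen, and the 3-furyl member bears a 3-furyl ring, attached through a carbon with one ring carbon between it and the ring oxygen. The left-hand side of each reaction is one molecule, built on a four-membered ring of three carbons and one oxygen. In that ring C4 is bonded to C6 and C8, and O7 links C6 to C8. C6 carries a methylene end, C8 a carbonyl oxygen, and C4 a methyl group and the changed group. The right-hand side of each reaction is two molecules: the parent ketene, which holds C6 and O7, and a disubstituted ketene, which holds C4 and C8. In both reactions C4-C6 breaks and C8-O7 breaks. C4-C8 rises to a double bond, and O7-C6 rises to a double bond. The changed group is bonded directly to C4 on each side, and C4 is an atom whose bonds change: a ring atom on the left-hand side, the substituted end of the disubstituted ketene on the right-hand side.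

For both members the reaction energy is taken between the separate, relaxed molecules of the two sides, right-hand side less left-hand side; neither kind of energy has structures of its own: structures and harmonic frequencies are those of B3LYP-D3(BJ)/def2-SVP; lower means further towards the negative; at 1.0 kcal/mol or less apart, two reaction energies are too close to call; only the kind of energy changes; level and medium stay B3LYP-D3(BJ)/def2-SVP and the gas phase; the conditions behind a free energy are an ideal gas at 1 atm for each molecule, and 298.15 K; where one molecule becomes two, vibration is traded for the free motion of a further molecule, and the entropy so gained puts the reaction energy in free energy below the electronic one. The reaction energies in electronic energy are 24.7 kcal/mol (the 2-pyridyl member) and 26.8 kcal/mol (the 3-furyl member): the 2-pyridyl member is lower in reaction energy by 2.1 kcal/mol. The 2-pyridyl member's reaction energy in free energy amounts to 7.8 kcal/mol, the 3-furyl member's to 9.8 kcal/mol; the two differ by 2.0 kcal/mol, with the 2-pyridyl member the lower. Subtracting the 2-pyridyl member's reaction energy from the 3-furyl member's gives the energy of a formal exchange: the 3-furyl member's reaction forwards, the 2-pyridyl member's backwards. As the kind of energy changes, the 2-pyridyl member's reaction energy shifts by -16.9 kcal/mol, the 3-furyl member's by -17.0 kcal/mol; with its sign, the difference is +2.1 kcal/mol before and +2.0 kcal/mol after the change, 0.1 kcal/mol apart. Within the class (39 counted pairs from 40 reactions), a reaction energy shifts by 17.1 kcal/mol in the median, a difference by 0.3 kcal/mol (sizes only); eight in ten differences change by 0.8 kcal/mol at most; for the 33 pairs that can be ranked in electronic energy, the ranking in free energy is the same in 31, reversed in none and too close to call in 2; this pair was itself counted. If the pair is a new one of this class, no correction is applied: the difference in electronic energy is taken over in free energy, and eight times out of ten that misses by 0.8 kcal/mol or less; in 31 of the 33 ranked pairs the lower member stays the same; one reaction energy alone shifts by 17.1 kcal/mol in the median, at least double the 0.3 kcal/mol of a difference; what is measured is the change of the kind of energy, not the error of the harmonic treatment. This pair's own difference changes by 0.1 kcal/mol between the two settings, within the rule's 0.8 kcal/mol; the 2-pyridyl member stays the lower member, in electronic energy and in free energy.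

How often such an estimate holds was counted on some computed cases of the class; for further cases it may hold less often.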